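`C[Si](C)(C)C/[N:9]=[CH:7]/[CH:2]=[CH:8]\[O:6][C:4](C)=O`

N9-C4 forms and O6-C4 breaks in the reaction drawn as `C[Si](C)(C)C/[N:9]=[CH:7]/[CH:2]=[CH:8]\[O:6][C:4](C)=O>>C[Si](C)(C)C[N:9]([C:4](C)=O)/[CH:7]=[CH:2]\[CH:8]=[O:6]`. The step drawn here, read from left to right, is a 1,5-shift of an acyl group from oxygen to nitrogen. The reactant is an enol acetate that also contains an imine. O6 links the acyl carbon C4 to the alkene carbon C8, and C4 bears a methyl group and a carbonyl oxygen. C8 is double-bonded to C2, with O6 and C7 cis across that double bond as drawn. C2 is singly bonded to C7, the imine carbon, and C7 is double-bonded to N9. C7, C2 and C8 each carry one hydrogen. N9 bears a trimethylsilylmethyl group, drawn trans to C2 across the imine double bond. N9 has no bond to C4 on this side. On the product side, N9-C4 is the new bond and O6-C4 is lost: C4 passes from O6 to N9. N9-C7 drops to a single bond, C7-C2 rises to a double bond, C2-C8 drops to a single bond and C8-O6 rises to a double bond. The product is an enamide that also contains an aldehyde group. N9 bears the acetyl group and the trimethylsilylmethyl group, C8 is the aldehyde carbon, and N9 and C8 are drawn cis across the new double bond. Each reaction energy is taken between the reactant and the product, each at its lowest located minimum; only the level of the energy changes: the geometries are those of B3LYP-D3(BJ)/def2-SVP; electronic energies in the gas phase are used throughout. For this step the calculation gives a reaction energy of -8.6 kcal/mol at B3LYP-D3(BJ)/def2-SVP and of -7.2 kcal/mol at ωB97M-V/def2-TZVP; that is a shift of +1.4 kcal/mol. Over 156 counted steps of this class, the shift has a median of +2.6 kcal/mol, eight of ten from +0.7 kcal/mol to +3.4 kcal/mol; among those counted, this step lies inside that span. As to a further step of the class, its reaction energy at B3LYP-D3(BJ)/def2-SVP plus 2.6 kcal/mol stands for the one at ωB97M-V/def2-TZVP; the margin is 1.9 kcal/mol, as far as that span reaches from the median; the margin tells how well the one level can stand in for the other in this class, not how accurate either is. This step by the rule: -8.6 kcal/mol plus 2.6 kcal/mol comes to -6.0 kcal/mol; the value computed at ωB97M-V/def2-TZVP is -7.2 kcal/mol, a gap of 1.2 kcal/mol, inside the margin.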